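Start with the drawing: `C[C:2](=O)[O:7]/[C:8](C)=[C:9](/Br)[C:4](C(F)(F)F)=[O:1]>>C[C:2](=O)[O:1]/[C:4](C(F)(F)F)=[C:9](/Br)[C:8](C)=[O:7]`. The step drawn here, read from left to right, is a 1,5-shift of an acyl group between the two oxygens of an enol ester of a 1,3-dicarbonyl compound.

On the left, C2 is the carbonyl carbon of an acetyl group: it carries a methyl group and a doubly bound oxygen, and a single bond joins it to O7. O7 sits on C8, which carries a methyl group of its own and stands in a carbon-carbon double bond to C9. C9 carries a bromine atom and is joined by a single bond to C4. C4 carries a trifluoromethyl group and is the carbonyl carbon of a ketone, with O1 as its oxygen. The reacting chain reads O7, C8, C9, C4, O1, with the acetyl carbon C2 attached at the O7 end and the ketone oxygen at the other end.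

One bond forms and one breaks, both at C2. O1-C2 forms. O7-C2 breaks. The methyl group and the doubly bound oxygen of the acetyl group stay on C2. The other four bonds that change lie along the chain. C4-C9 rises to a double bond. O1-C4 drops to a single bond. C8-O7 rises to a double bond. C9-C8 drops to a single bond. In the product, O1 bears the acetyl group and is the enol ester oxygen on C4, which keeps its trifluoromethyl group. C8 keeps its methyl group and is now a ketone carbon, with O7 as its oxygen. The bromine atom stays on C9.

B3LYP-D3(BJ)/def2-SVP, gas phase, for energies, geometries and harmonic frequencies alike; in this class one molecule passes through the saddle point, and both barriers count from the reactant at its lowest located minimum. The energy that vibrations keep at absolute zero, the zero-point energy, differs between starting point and saddle point: that difference is added. The barrier goes from 13.4 kcal/mol in electronic energy to 12.8 kcal/mol with zero-point energy: by -0.6 kcal/mol. 213 reactions of the class are counted: their median correction is -0.5 kcal/mol, and four of five run from -0.9 kcal/mol to -0.3 kcal/mol. Taking 0.5 kcal/mol off the electronic barrier of each of these reactions gave the one with zero-point energy to within 0.4 kcal/mol in at least four cases in five: the margin to keep. For this reaction the median correction gives 12.9 kcal/mol, the computed barrier 12.8 kcal/mol: a gap of 0.1 kcal/mol, inside the margin.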